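`C[C@@]12CC[C@@H:6](C[C@]2(CC[C@@H]1/C=C/C=N/N=C(N)N)O)[CH:7]1[CH2:5][CH2:3][CH2:2][CH2:4][CH2:1]1`

C6 sits directly on the moving ring, bonded to C7, and carries a hydrogen and methylene groups on both sides that lead into a fused framework. `C[C@@]12CC[C@@H:6](C[C@]2(CC[C@@H]1/C=C/C=N/N=C(N)N)O)[CH:7]1[CH2:5][CH2:3][CH2:2][CH2:4][CH2:1]1` The moving part is the ring C7-C5-C3-C2-C4-C1, with hydrogens alone on every ring carbon apart from C7, while the hydroxyl, the methyl group and the nitrogen-bearing side chain stand well away from it. The step is a cyclohexane ring leaving its chair. The path runs between two points on the ring's surface: from the chair the ring passes to a twist-boat. The chair is the one in which C6 on C7 is axial. The source of both energies and geometries is a neural network potential, OrbMol v2.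

The forecaster began from the bare cyclohexane ring, as the moving part has no heteroatoms and no ring fusion. It then judged the starting chair to be the poorer one, with the branched ring carbon pressed against the axial hydrogens across the ring and, it wrongly supposed, its own branches unable to avoid them all, though both branches point clear when C6 turns its hydrogen over the ring. That strain, it thought, lifted the start, with attractive dispersion contacts in the gas phase giving a little back. As the ring opened out, it reasoned, C7 could swing C6 outward and release much of the strain on the way up. It pictured the twist-boat holding C6 in a pseudo-equatorial or isoclinal site at little penalty. It concluded that barrier and end point were both pulled down relative to the start, the end point further, as some eclipsing stayed around the substituted carbon at the top. It dismissed the remote hydroxyl, the far ring and the conjugated side chain as too distant to matter.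

Barriers count from the starting minimum, in gas-phase electronic energy. How far does the ring climb? It makes a climb of 6.7 kcal/mol to the saddle point. The path began from one initial conformer. For the barrier the forecast stood at 9.0 kcal/mol, 2.3 kcal/mol too high. Counted from the start, the final form is 1.4 kcal/mol higher. The guess of 3.5 kcal/mol for end minus start ended up 2.1 kcal/mol too high. From the twist-boat, the ring needs 5.3 kcal/mol for the reverse step. What happens to the ring's pucker along the path? The ring's puckering amplitude is 0.54 Å in the chair, 0.58 Å at the transition state and 0.78 Å in the twist-boat. The potential was trained to match ωB97M-V/def2-TZVPD. Whether this chair is the lower of the two was not computed. The step stops short of the opposite chair, which was not calculated.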